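At the reactant end of the path the two partners are separate molecules, and neither of the bonds that close the new ring exists yet. The reaction as drawn is `COC(=O)C[N+:5](=[CH2:8])[O-:2].CC(=O)N[CH:3]=[CH2:9]>>COC(=O)C[N:5]1[CH2:8][CH2:9][C@H:3](NC(C)=O)[O:2]1`. The step drawn here, read from left to right, is a 1,3-dipolar cycloaddition of a nitrone to an alkene.

The nitrone `COC(=O)C[N+:5](=[CH2:8])[O-:2]` holds a chain of three atoms: the methylene carbon C8 is double-bonded to N5, and N5 is single-bonded to O2. N5 carries the formal positive charge and O2 the formal negative charge, while the third substituent on N5 is a methylene group bearing the methyl ester. The alkene `CC(=O)N[CH:3]=[CH2:9]` has its terminal methylene carbon C9 double-bonded to C3, and C3 carries the acetamido group through that group's nitrogen. In the product `COC(=O)C[N:5]1[CH2:8][CH2:9][C@H:3](NC(C)=O)[O:2]1` the atoms N5, C8, C9, C3 and O2 make up a five-membered ring, both formal charges are gone, and C3 is a stereocentre. Two bonds form, C8-C9 and O2-C3. C8-N5 drops to a single bond, and C9-C3 drops to a single bond. Read round the ring, the atoms run N5, C8, C9, C3, O2, so the acetamido group ends up on the carbon next to O2 and the ester arm on N5.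

For the energies, unless something else is named, barriers are counted from the complex of the two partners and given in electronic energy, in the gas phase, at B3LYP-D3(BJ)/def2-SVP. The path computed for this step runs through the exo saddle point. For the bonds, the bond orders are of Wiberg's kind, in the IAO basis and the charges are IAO charges.

The distances to watch are those between C8 and C9 and between O2 and C3, the two contacts that become the new bonds. 24% into the stretch of the path in which the bonds change, the electronic energy at B3LYP-D3(BJ)/def2-SVP in the gas phase stands at 8.4 kcal/mol above the complex of the two partners; C8-C9 is 2.40 Å long (bond order 0.18), O2-C3 is 2.44 Å long (0.12).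

Where does the transition state lie? The transition state is reached at 41% of the stretch of the path in which the bonds change. How high does it stand? The saddle point has a barrier of 11.0 kcal/mol at B3LYP-D3(BJ)/def2-SVP in the gas phase, in electronic energy, above the complex of the two partners. Beside this value stands a barrier of 14.4 kcal/mol at ωB97M-V/def2-TZVP//B3LYP-D3(BJ)/def2-SVP in the gas phase, in electronic energy, above the complex of the two partners. How far have the bond changes come at that point? Judged by how far the bond changes have come at the transition state, 35% on average (under 40% early, over 60% late), the transition state is early; the per cent of the stretch says where it lies on the way, which is another measure. The path runs in one stage.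

On the product side of the transition state, C8, C9, O2 and C3 are the atoms to read. 97% into the stretch of the path in which the bonds change, the electronic energy at B3LYP-D3(BJ)/def2-SVP in the gas phase stands at 17.8 kcal/mol below the complex of the two partners; C8-C9 is 1.56 Å long (bond order 0.97), O2-C3 is 1.62 Å long (0.79). At 97% of that stretch the path is not yet at its end: the energy there lies 6.4 kcal/mol above the minimum at the product end of the path. The step has a reaction energy of -24.2 kcal/mol at B3LYP-D3(BJ)/def2-SVP in the gas phase, in electronic energy, between the minima at the two ends of the path.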